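Here are the bonds to make and break in `c1n[cH:5][n:6][n:9][cH:3]1.COc1ccc(C[C:7]#[CH:2])cc1>>COc1ccc(C[c:7]2[cH:5]nc[cH:3][cH:2]2)cc1.[N:9]#[N:6]`: C3-C2 and C5-C7 form, C3-N9 and N6-C5 break. The six-membered ring on the left loses N9 and N6, which leave as dinitrogen. C2-C7, drawn as a triple bond in the alkyne, stands in the six-membered ring of the product, and the methylene link to the methoxyphenyl ring stays on C7. The saddle point and the minima on both sides were optimised at B3LYP-D3(BJ)/def2-SVP, and every other level here is a single point on those structures. As drawn, from left to right, this step is a Diels-Alder reaction of a triazine or pyridazine with an alkyne in which dinitrogen leaves in the same kinetic step. From the saddle point the path followed at this level leads down to the aromatic ring and dinitrogen and passes the bicyclic adduct's geometry without stopping at a minimum.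

As someone planning this reaction, I want two things. How high is the barrier, and how much does that figure depend on the level chosen? For what follows, unless the sentence names something else, read every energy as electronic energy at B3LYP-D3(BJ)/def2-SVP in the gas phase and every barrier as measured from the separated molecules.

Start with a change of basis set alone, where set against B3LYP-D3(BJ)/def2-SVP, B3LYP-D3(BJ)/6-31G(d)//B3LYP-D3(BJ)/def2-SVP lowers the barrier, counted from the separated molecules, by 1.3 kcal/mol; both barriers are in electronic energy in the gas phase. Next comes the dispersion term at the geometry's own level: at B3LYP-D3(BJ)/def2-SVP, in electronic energy, the D3(BJ) dispersion term lowers the barrier, counted from the separated molecules, by 9.8 kcal/mol. For the level that changes both the basis set and the dispersion term, set against B3LYP-D3(BJ)/def2-SVP, B3LYP/6-31G(d)//B3LYP-D3(BJ)/def2-SVP raises the barrier, counted from the separated molecules, by 8.5 kcal/mol; both barriers are in electronic energy in the gas phase. Two levels remain, each with a different functional. On the original basis set, set against B3LYP-D3(BJ)/def2-SVP, PBE0-D3(BJ)/def2-SVP//B3LYP-D3(BJ)/def2-SVP lowers the barrier, counted from the separated molecules, by 3.0 kcal/mol; both barriers are in electronic energy in the gas phase. With a new functional and a new basis set at once, set against B3LYP-D3(BJ)/def2-SVP, ωB97X-D/def2-TZVP//B3LYP-D3(BJ)/def2-SVP raises the barrier, counted from the separated molecules, by 6.7 kcal/mol; both barriers are in electronic energy in the gas phase.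

And the barriers themselves, in the same sequence? The geometry's own level gives a barrier of 17.8 kcal/mol at B3LYP-D3(BJ)/def2-SVP in the gas phase, in electronic energy, above the separated molecules. The change of basis set comes out as a barrier of 16.5 kcal/mol at B3LYP-D3(BJ)/6-31G(d)//B3LYP-D3(BJ)/def2-SVP in the gas phase, in electronic energy, above the separated molecules. Removing the dispersion term gives a barrier of 27.6 kcal/mol at B3LYP/def2-SVP//B3LYP-D3(BJ)/def2-SVP in the gas phase, in electronic energy, above the separated molecules. Changing the basis set as well gives a barrier of 26.3 kcal/mol at B3LYP/6-31G(d)//B3LYP-D3(BJ)/def2-SVP in the gas phase, in electronic energy, above the separated molecules. The calculation with the next functional has a barrier of 14.8 kcal/mol at PBE0-D3(BJ)/def2-SVP//B3LYP-D3(BJ)/def2-SVP in the gas phase, in electronic energy, above the separated molecules. The remaining level yields a barrier of 24.5 kcal/mol at ωB97X-D/def2-TZVP//B3LYP-D3(BJ)/def2-SVP in the gas phase, in electronic energy, above the separated molecules.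

What about the two ends of the equation, the starting pair against the ring product and dinitrogen? The geometry's own level gives a -100.0 kcal/mol reaction energy at B3LYP-D3(BJ)/def2-SVP in the gas phase, in electronic energy, between the separate, relaxed molecules of the two sides. The change of basis set comes out as a -100.2 kcal/mol reaction energy at B3LYP-D3(BJ)/6-31G(d)//B3LYP-D3(BJ)/def2-SVP in the gas phase, in electronic energy, between the separate, relaxed molecules of the two sides. Removing the dispersion term gives a -96.4 kcal/mol reaction energy at B3LYP/def2-SVP//B3LYP-D3(BJ)/def2-SVP in the gas phase, in electronic energy, between the separate, relaxed molecules of the two sides. Changing the basis set as well gives a -96.6 kcal/mol reaction energy at B3LYP/6-31G(d)//B3LYP-D3(BJ)/def2-SVP in the gas phase, in electronic energy, between the separate, relaxed molecules of the two sides. The next functional has a -101.6 kcal/mol reaction energy at PBE0-D3(BJ)/def2-SVP//B3LYP-D3(BJ)/def2-SVP in the gas phase, in electronic energy, between the separate, relaxed molecules of the two sides. The remaining level yields a -101.0 kcal/mol reaction energy at ωB97X-D/def2-TZVP//B3LYP-D3(BJ)/def2-SVP in the gas phase, in electronic energy, between the separate, relaxed molecules of the two sides.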